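`C[Si](C)(C)[C:7]1=[CH:8][C:5](C)(C)[S:2][CH:9]=[CH:3]1`

Two methyl groups sit on C5, the ring carbon bonded to S2, and a trimethylsilyl group sits on C7 in the reaction `C[Si](C)(C)[C:7]1=[CH:8][C:5](C)(C)[S:2][CH:9]=[CH:3]1>>C[Si](C)(C)/[C:7]([CH:8]=[C:5](C)C)=[CH:3]/[CH:9]=[S:2]`. The step drawn here, read from left to right, is a six-electron ring opening of a 2H-thiopyran, in which the bond from sulfur to the saturated ring carbon breaks, to an open-chain thiocarbonyl compound with a cis middle double bond. The reactant is a six-membered ring of five carbons and one sulfur atom. In that ring S2 is bonded to C5 and to C9, and the two carbon-carbon double bonds are C8-C7 and C3-C9. C5 carries the two methyl groups and bears no hydrogen, while C8, C3 and C9 each bear one hydrogen. The product is an open chain that runs from C5 through C8, C7, C3 and C9 to S2. S2-C5 is lost, and no pair of atoms that stand apart in the reactant is bonded in the product. The new double bonds lie along the same atoms: C5-C8 rises to a double bond, C7-C3 rises to a double bond, and S2-C9 rises to a double bond. C8-C7 drops to a single bond, and C3-C9 drops to a single bond. In the product, S2 is the terminal atom, bonded to C9 alone, and C5 is the far end of the chain's dimethyl-substituted carbon-carbon double bond.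

The energies are electronic, in the gas phase; the two levels differ in how the energy is computed, not in the structures: the geometries are those of B3LYP-D3(BJ)/def2-SVP; by reaction energy is meant the difference between the reactant and the product, each at its lowest located minimum. The reaction energy of this step is 14.2 kcal/mol at B3LYP-D3(BJ)/def2-SVP, 18.7 kcal/mol at ωB97M-V/def2-TZVP: a shift of +4.5 kcal/mol. Among the 290 steps counted for this class, the same change of level shifts the reaction energy by +5.6 kcal/mol in the median, by +3.8 kcal/mol to +7.0 kcal/mol in eight of ten; this step, one of those counted, lies inside that span. With a further step of this class in hand, the estimate of the reaction energy at ωB97M-V/def2-TZVP is the value at B3LYP-D3(BJ)/def2-SVP plus 5.6 kcal/mol, give or take 1.8 kcal/mol, that span's farthest reach from its median; such a margin covers the move from one level to the other and says nothing of the error left at the second. For this step the rule yields 14.2 kcal/mol plus 5.6 kcal/mol, that is 19.8 kcal/mol, against 18.7 kcal/mol at ωB97M-V/def2-TZVP; the difference, 1.1 kcal/mol, is inside the margin.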